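Start with the groups on the reacting atoms in `C[C:5]([CH3:10])=[CH:2][C-:7](C)[N+:4]#[C:9]C#N>>C[C:5](=[CH2:10])/[CH:2]=[C:7](C)\[N:4]=[CH:9]\C#N`: C10 is the carbon of a methyl group on C5, C5 carries another methyl group, and C9 carries a cyano group. The step drawn here, read from left to right, is a [1,6] shift of hydrogen from a methyl group, cis to the dipole on the far carbon of the vinyl group, to the nitrile carbon of a C-vinyl nitrile ylide, giving a 2-azatriene.

What lies between the two ends? From C10 you reach C5, which is double-bonded to C2; C2 bears one hydrogen and is joined to C7. C7 carries a methyl group and the formal negative charge, and it is joined to N4, which carries the formal positive charge and is triply bonded to C9.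

Which bonds change? H10-C10 breaks and H10-C9 forms. As drawn, C10-C5 rises to a double bond. C5-C2 drops to a single bond. C2-C7 rises to a double bond.

And what is new in the product, `[CH2:10]=[C:5](C)/[CH:2]=[C:7](C)\[N:4]=[CH:9]\C#N`? C9 now bears the former H10 and the cyano group and has a double bond to N4, C10 is a methylene end, and the formal charges are gone.

Gas phase, electronic energies, barriers from the reactant at its lowest located minimum; the geometries come from B3LYP-D3(BJ)/def2-SVP. The barrier of this step: 13.2 kcal/mol at B3LYP-D3(BJ)/def2-SVP; 16.7 kcal/mol at ωB97M-V/def2-TZVP; the move, +3.5 kcal/mol. The class's own record, 166 steps computed alike: a median move of +2.8 kcal/mol, eight of ten from +2.0 kcal/mol to +3.6 kcal/mol: this step lies inside that span. For a next step computed alike expect the barrier at ωB97M-V/def2-TZVP within 0.8 kcal/mol of its barrier at B3LYP-D3(BJ)/def2-SVP plus the class's median: in the class itself that held for eight of ten or more of the steps. This step's own barriers, 13.2 kcal/mol at B3LYP-D3(BJ)/def2-SVP and 16.7 kcal/mol at ωB97M-V/def2-TZVP, differ by 3.5 kcal/mol; with the median added the sum reads 16.0 kcal/mol and misses by 0.7 kcal/mol: within the allowance. The 166 steps counted include this step.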